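Start with what sits on the reacting atoms in `O[O-:3].C[CH:9](C)[N+:4](C)(C)C>>C[CH:9](C)[O:3]O.C[N:4](C)C`. The carbon C9 carries two methyl groups and one hydrogen, and its fourth bond goes to N4. That nitrogen bears three further methyl groups and a formal positive charge. On the other partner, O3 holds the negative charge and is bonded to a second oxygen, which carries a hydrogen. On the right of the arrow, O3 sits on C9 and keeps its neighbouring oxygen, while N4 is a neutral nitrogen with its three methyl groups. Two bonds change: O3-C9 forms and C9-N4 breaks. The left side has one positive and one negative charge, and the right side has two neutral molecules.

The step drawn here, read from left to right, is a bimolecular nucleophilic substitution at an onium salt by an anion.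

From the structures one would expect the oxygen next to O3, with its lone pair, to make the anion a strong nucleophile for its basicity, so the approach to carbon should be relatively easy. The forecaster reasoned that the methyl groups on C9 and N4 would leave the incoming oxygen short of room. The barrier should then stand above what a methyl or primary carbon would give. The neutral amine should be a reasonable leaving group, though not an excellent one.

For the energy of the whole step, the forecaster pictured an ion pair going to two neutral molecules. It reasoned that losing the charges should stay clearly favourable in a polar medium, though the medium should damp the effect. It expected the new carbon-oxygen bond to be a normal single bond. It also reasoned that the charge on nitrogen would already have weakened the bond being lost. The forecaster concluded that the step should be clearly exothermic.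

Now for the numbers. From here on, energies are given in electronic energy at ωB97M-V/def2-TZVP//B3LYP-D3(BJ)/ma-def2-SVP (with p functions on hydrogen) in a conductor-like polarizable continuum model of acetonitrile and a barrier is counted from the complex of the two partners, unless something else is named; the geometries were optimised in that medium too.

Bare electronic energy is where the account starts, and the calculation finds a barrier that comes to 25.2 kcal/mol in electronic energy above the complex of the two partners at ωB97M-V/def2-TZVP//B3LYP-D3(BJ)/ma-def2-SVP (with p functions on hydrogen) in a conductor-like polarizable continuum model of acetonitrile. The blind forecast of 22.0 kcal/mol for the barrier in electronic energy above the complex of the two partners at ωB97M-V/def2-TZVP//B3LYP-D3(BJ)/ma-def2-SVP (with p functions on hydrogen) in a conductor-like polarizable continuum model of acetonitrile came out 3.2 kcal/mol too low.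

Zero-point energy is the vibrational energy that a molecule keeps even at absolute zero. With that term included, the saddle point carries a barrier that comes to 22.9 kcal/mol in electronic energy with zero-point energy above the complex of the two partners at ωB97M-V/def2-TZVP//B3LYP-D3(BJ)/ma-def2-SVP (with p functions on hydrogen) in a conductor-like polarizable continuum model of acetonitrile. Enthalpy is the next kind, and here the step has a barrier that comes to 22.8 kcal/mol in enthalpy above the complex of the two partners at ωB97M-V/def2-TZVP//B3LYP-D3(BJ)/ma-def2-SVP (with p functions on hydrogen) in a conductor-like polarizable continuum model of acetonitrile. Free energy comes next, with a barrier that comes to 23.4 kcal/mol in free energy (harmonic, 1 atm) above the complex of the two partners at ωB97M-V/def2-TZVP//B3LYP-D3(BJ)/ma-def2-SVP (with p functions on hydrogen) in a conductor-like polarizable continuum model of acetonitrile. A different treatment of the soft vibrations brings a barrier that comes to 23.1 kcal/mol in free energy (low modes after Grimme, 1 atm) above the complex of the two partners at ωB97M-V/def2-TZVP//B3LYP-D3(BJ)/ma-def2-SVP (with p functions on hydrogen) in a conductor-like polarizable continuum model of acetonitrile.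

The standard state is the remaining choice. The harmonic treatment gives a barrier that comes to 23.4 kcal/mol in free energy (harmonic, 1 M) above the complex of the two partners at ωB97M-V/def2-TZVP//B3LYP-D3(BJ)/ma-def2-SVP (with p functions on hydrogen) in a conductor-like polarizable continuum model of acetonitrile. The treatment of the low modes gives a barrier that comes to 23.1 kcal/mol in free energy (low modes after Grimme, 1 M) above the complex of the two partners at ωB97M-V/def2-TZVP//B3LYP-D3(BJ)/ma-def2-SVP (with p functions on hydrogen) in a conductor-like polarizable continuum model of acetonitrile.

That leaves the question of where the step leads. The calculation arrives at a reaction energy that comes to -20.6 kcal/mol in electronic energy between the minima at the two ends of the path at ωB97M-V/def2-TZVP//B3LYP-D3(BJ)/ma-def2-SVP (with p functions on hydrogen) in a conductor-like polarizable continuum model of acetonitrile. The blind forecast of -26.0 kcal/mol for the reaction energy in electronic energy between the minima at the two ends of the path at ωB97M-V/def2-TZVP//B3LYP-D3(BJ)/ma-def2-SVP (with p functions on hydrogen) in a conductor-like polarizable continuum model of acetonitrile came out 5.4 kcal/mol too low. The step also has a reaction energy that comes to -16.3 kcal/mol in electronic energy between the minima at the two ends of the path at B3LYP-D3(BJ)/ma-def2-SVP (with p functions on hydrogen) in a conductor-like polarizable continuum model of acetonitrile.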